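Which molecules stand on the two sides of `O=[C:9]([N:8]=[N+:1]=[N-:7])[c:5]1ccc(OC(F)(F)F)cc1>>[N:7]#[N:1].O=[C:9]=[N:8][c:5]1ccc(OC(F)(F)F)cc1`, and which bonds between the labelled atoms are new or gone? C9 is a carbonyl carbon: it carries a doubly bonded oxygen, the ring atom C5 and the azide nitrogen N8, and C5 belongs to a benzene ring with a trifluoromethoxy group in the para position. As drawn, from left to right, this step is a Curtius rearrangement. On the left stands one molecule, the acyl azide `[N-:7]=[N+:1]=[N:8][C:9](=O)[c:5]1ccc(OC(F)(F)F)cc1`. Its azide chain runs N8, N1, N7: N8 is singly bonded to C9 and doubly bonded to N1, N1 bears a formal positive charge, and N7, at the end of the chain, bears a formal negative charge and is doubly bonded to N1. On the right stand two molecules. `[N:7]#[N:1]` is dinitrogen, made of N7 and N1, with a triple bond between them and no formal charge on either atom. `O=[C:9]=[N:8][c:5]1ccc(OC(F)(F)F)cc1` is an aryl isocyanate: oxygen, C9 and N8 form a chain joined by two double bonds, and N8 is attached to the ring at C5. The new bond on the product side is C5-N8. C5-C9 breaks: C5 passes from C9 to N8. N8-N1 breaks as well, and this parts dinitrogen from the nitrogen that remains. C9-N8, drawn single in the reactant, rises to a double bond. N1-N7 rises to a triple bond. C9 has three neighbours on the left and two on the right, the oxygen and N8. Electronic energies in the gas phase are used throughout; one set of geometries, optimised at B3LYP-D3(BJ)/def2-SVP, serves both levels; each reaction energy is taken between the separate, relaxed molecules of the two sides. This step's reaction energy is -43.5 kcal/mol at B3LYP-D3(BJ)/def2-SVP and -52.6 kcal/mol at ωB97M-V/def2-TZVP: a shift of -9.1 kcal/mol. Within the class, over 224 counted steps, the shift has its median at -9.1 kcal/mol; -9.6 kcal/mol to -8.6 kcal/mol holds eight of ten; this step, one of those counted, lies inside that span. With a further step of this class in hand, the estimate of the reaction energy at ωB97M-V/def2-TZVP is the value at B3LYP-D3(BJ)/def2-SVP less 9.1 kcal/mol, with a margin of 0.5 kcal/mol, as far as that span reaches from the median; it is the shift's spread that the margin measures: how near either level comes to the true value is another matter. Worked on this step, -43.5 kcal/mol less 9.1 kcal/mol makes -52.6 kcal/mol: the value at ωB97M-V/def2-TZVP, to the tenth.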